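`CC(=O)OC[C@:7]1(C(F)(F)F)[CH2:4][C:9](=O)[O:6]1>>CC(=O)OC[C:7](C(F)(F)F)=[O:6].O=[C:9]=[CH2:4]`

`N#Cc1cccc([C@:7]2(C(F)(F)F)[CH2:4][C:9](=O)[O:6]2)c1>>N#Cc1cccc([C:7](C(F)(F)F)=[O:6])c1.O=[C:9]=[CH2:4]`

The two reactions shown share their class: either one, taken from left to right as drawn, is a [2+2] cycloreversion of a beta-lactone to a ketene and a carbonyl compound.

The two reactions differ in one group: the acetoxymethyl member carries an acetoxymethyl group on C7 where the 3-cyanophenyl member carries a 3-cyanophenyl group. On the left-hand side of each reaction stands one molecule, a beta-lactone with a four-membered ring of C7, C4, C9 and O6. In that ring C4 is a methylene carbon, C9 is a carbonyl carbon with an exocyclic oxygen, and O6 links C9 to C7. C7 also bears a trifluoromethyl group and the varied group. On the right-hand side stand two molecules: a carbonyl compound built on C7 and O6, and ketene, built on C4 and C9. In both members two ring bonds break, C4-C7 and O6-C9. C4-C9 rises to a double bond, and C7-O6 rises to a double bond. The varied group stands directly on C7, an atom whose bonds change, in the beta-lactone and in the carbonyl compound alike. Ketene carries no part of it. In the acetoxymethyl member, the methylene carbon of the group is the atom bonded to C7, and the ester unit lies beyond that carbon. In the 3-cyanophenyl member, a ring carbon of the group is bonded to C7, and the cyano group stands meta to that ring carbon.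

For both members the reaction energy is taken between the separate, relaxed molecules of the two sides, right-hand side less left-hand side; which member has the lower, that is the more negative, reaction energy is said only for differences above 1.0 kcal/mol; structures are not part of the comparison: reactants and products are those optimised at B3LYP-D3(BJ)/def2-SVP for both levels; only the level changes; the reaction energies stay electronic and in the gas phase.

Taken at B3LYP-D3(BJ)/def2-SVP, the reaction energy is 36.4 kcal/mol in the acetoxymethyl member's case and 31.5 kcal/mol in the 3-cyanophenyl member's; the 3-cyanophenyl member's reaction energy is the lower of the two, by 4.9 kcal/mol.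

The acetoxymethyl member has a reaction energy of 36.0 kcal/mol at ωB97M-V/def2-TZVP, the 3-cyanophenyl member one of 32.6 kcal/mol; the 3-cyanophenyl member's reaction energy is the lower of the two, by 3.4 kcal/mol.

The difference, the 3-cyanophenyl member's reaction energy less the acetoxymethyl member's, is what a formal exchange would cost or give: the 3-cyanophenyl member's reaction forwards together with the acetoxymethyl member's backwards.

The step from B3LYP-D3(BJ)/def2-SVP to ωB97M-V/def2-TZVP changes the reaction energy of the acetoxymethyl member by -0.4 kcal/mol and that of the 3-cyanophenyl member by +1.1 kcal/mol; with its sign, the difference is -4.9 kcal/mol before and -3.4 kcal/mol after the change, 1.5 kcal/mol apart.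

From 138 reactions of this class 170 pairs were formed and counted: 0.8 kcal/mol is the median size of a difference's change, 1.0 kcal/mol that of a reaction energy's shift; in eight pairs out of ten the change is 1.4 kcal/mol or less; 136 pairs can be ranked at B3LYP-D3(BJ)/def2-SVP, and at ωB97M-V/def2-TZVP the ranking is unchanged in 126, reversed in none and lost, as too close, in 10; this pair is part of that count.

If the pair is a new one of this class, take the difference at ωB97M-V/def2-TZVP to be its value at B3LYP-D3(BJ)/def2-SVP: within 1.4 kcal/mol of that value eight times out of ten; the ranking is kept in 126 of 136 ranked pairs; single reaction energies are shifted more, but less than twice as much: 1.0 kcal/mol against 0.8 kcal/mol in the median; whether either level is right in itself, these counts do not say.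

The rule, applied to this pair, misses by 1.5 kcal/mol, outside the 1.4 kcal/mol allowed; the ranking is the same both times: the 3-cyanophenyl member lies lower at B3LYP-D3(BJ)/def2-SVP and at ωB97M-V/def2-TZVP.

How often such an estimate holds was counted on some computed cases of the class; for further cases it may hold less often.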